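`C[N+:8]([C-:3](c1ccccc1F)[CH:9]=[CH2:4])=[CH2:2]>>C[N:8]1[C:3](c2ccccc2F)=[CH:9][CH2:4][CH2:2]1`

`CC(C)C[C-:3]([CH:9]=[CH2:4])[N+:8](C)=[CH2:2]>>CC(C)C[C:3]1=[CH:9][CH2:4][CH2:2][N:8]1C`

The two reactions shown share their class: either one, taken from left to right as drawn, is a 1,5-electrocyclisation of a C-vinyl azomethine ylide.

Both reactions share one skeleton on each side, and only the group on C3 sets them apart. On the left-hand side of the 2-fluorophenyl member and of the isobutyl member stands an open-chain azomethine ylide. N8 carries a methyl group and the formal plus charge, and it has a double bond to the methylene end C2. C3, bonded to N8, carries the formal minus charge and a vinyl group made up of C9 and C4.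

On the right-hand side of each stands a neutral ring of five atoms, four carbons and one nitrogen. The new bond is C2-C4, which closes this ring. N8-C2 drops to a single bond, and so does C9-C4. C3-C9 rises to a double bond.

The changed group stands directly on C3, an atom whose bonds change, on both sides of the reaction. In the 2-fluorophenyl member it is a benzene ring joined to C3 through one ring carbon, with fluorine on the neighbouring ring carbon, further off from the reacting atoms. In the isobutyl member it is a methylene carbon bonded to C3, then a carbon bearing two methyl groups.

Gas phase and electronic energy are common to the four reaction energies; the structures of reactants and products were optimised once, at B3LYP-D3(BJ)/def2-SVP, and both levels use them; a difference of 1.0 kcal/mol or less is too close to call; above that, the lower reaction energy is the more negative or less positive one; for both members the reaction energy is taken between the reactant and the product, each at its lowest located minimum, right-hand side less left-hand side.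

The reaction energies at B3LYP/def2-SVP are -37.4 kcal/mol (the 2-fluorophenyl member) and -39.7 kcal/mol (the isobutyl member): a difference of 2.3 kcal/mol, and the isobutyl member lies lower.

The 2-fluorophenyl member has a reaction energy of -36.6 kcal/mol at B3LYP-D3(BJ)/def2-SVP, the isobutyl member one of -39.2 kcal/mol: the isobutyl member is lower in reaction energy by 2.6 kcal/mol.

The difference, the isobutyl member's reaction energy less the 2-fluorophenyl member's, is itself a reaction energy: that of a formal exchange, the isobutyl member's reaction run forwards and the 2-fluorophenyl member's run backwards.

The shifts from B3LYP/def2-SVP to B3LYP-D3(BJ)/def2-SVP are +0.8 kcal/mol (the 2-fluorophenyl member) and +0.5 kcal/mol (the isobutyl member); the difference reads -2.3 kcal/mol at B3LYP/def2-SVP and -2.6 kcal/mol at B3LYP-D3(BJ)/def2-SVP and so changes by 0.3 kcal/mol.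

For 122 pairs from 78 reactions of the class, a reaction energy shifts by 0.6 kcal/mol in the median, a difference by 0.2 kcal/mol (sizes only); eight in ten differences change by 0.7 kcal/mol at most; ranking is possible at B3LYP/def2-SVP for 107 pairs: at B3LYP-D3(BJ)/def2-SVP the ranking comes out the same in 105, opposite in none, too close to call in 2; that count includes this pair.

If the pair is a new one of this class, estimate the difference at B3LYP-D3(BJ)/def2-SVP by the one at B3LYP/def2-SVP; eight times out of ten the two lie within 0.7 kcal/mol; the ranking is kept in 105 of 107 ranked pairs; for a single reaction energy the median shift is 0.6 kcal/mol, two times the difference's 0.2 kcal/mol or more; agreement between the two settings is counted; the accuracy of either level is a separate matter.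

For this pair the rule is off by 0.3 kcal/mol, a miss within the 0.7 kcal/mol that covers eight pairs in ten; the isobutyl member stays the lower member, at B3LYP/def2-SVP and at B3LYP-D3(BJ)/def2-SVP.

How often such an estimate holds was counted on some computed cases of the class; for further cases it may hold less often.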